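Let us put on the board what the forecaster could see, and what it could see nothing of. It had the two drawn structures, the bonds that change, the level and the medium, and not one calculated number. The reactant is `C/[CH:9]=[CH:4]/[CH2:2][CH2:6]/[CH:5]=[CH:3]/C1OCCO1` and the product is `C[C@@H:9]([CH:4]=[CH2:2])[C@H:3](C1OCCO1)[CH:5]=[CH2:6]`. We trace the six reacting carbons with the marker: C9, C4, C2, C6, C5, C3. A methyl group sits on C9, and the carbon of the dioxolane ring sits on C3. In the drawing C2-C6 breaks and C9-C3 forms. C4-C2 rises to a double bond, and so does C6-C5, which leaves two vinyl groups in the product. C9-C4 drops to a single bond, and C5-C3 likewise. At the saddle point the six atoms make a ring, and the shape in question is the boat.

Now the reasoning from the structures alone. The forecaster reasoned that the methyl group would help the partly made bond somewhat. It thought that the acetal carbon would do next to nothing electronically. The forecaster pictured the two substituents pushed toward each other and toward the inner hydrogens in the boat, so it expected repulsions that a chair would avoid. The boat barrier should therefore stand clearly above a chair's, in the forecaster's view. On the look of the saddle point, the forecaster expected both partial bonds to be much alike in length. It reasoned that the product would win no stabilising conjugation, so the transition state should be central. The partial bonds should be stretched somewhat by the repulsions of the boat, it thought. The forecaster guessed the breaking bond to be the longer of the two, since it expected the bond between the substituted ends to lag.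

With that on the board we turn to the geometry, starting at the new bond. The optimised saddle point has C9-C3 measuring 2.29 Å at the transition state, and the forecast of 2.05 Å for C9-C3 came out 0.24 Å too short. We move the marker across the ring to the bond that is being given up. There the calculation finds C2-C6 measuring 2.32 Å; for this second distance, the forecast of 2.10 Å for C2-C6 came out 0.22 Å too short.

Lengths alone do not tell us how far each bond has come, and for that we need a convention: bond orders are Wiberg bond orders in the IAO basis and charges are IAO charges, at B3LYP-D3(BJ)/def2-SVP. Counted that way, C9-C3 stands at 39% of its change in bond order at the transition state, while C2-C6 stands at 67% of its change in bond order. Over the pair, the two forming and breaking bonds have made 53% of their change in bond order on average. On where the saddle point lies along the path: the blind forecast that the transition state would be central holds: this is a central transition state.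

What remains is the height of the climb. Before we write any energy down, we fix what it means: energies are given in enthalpy at ωB97X-D/def2-SVP//B3LYP-D3(BJ)/def2-SVP in the gas phase, unless something else is named, and a barrier is counted from the reactant at its lowest located minimum. For this boat the computed result is a barrier in enthalpy above the reactant at its lowest located minimum at ωB97X-D/def2-SVP//B3LYP-D3(BJ)/def2-SVP in the gas phase that comes to 48.5 kcal/mol. The blind forecast of 43.0 kcal/mol for the barrier in enthalpy above the reactant at its lowest located minimum at ωB97X-D/def2-SVP//B3LYP-D3(BJ)/def2-SVP in the gas phase came out 5.5 kcal/mol too low.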